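We begin with the groups on the reacting atoms, and the drawing on the board is all we need: `O=C1CC[N+:4](=[CH2:6])[N-:7]1.CNC(=O)[CH:1]=[CH2:2]>>CNC(=O)[C@@H:1]1[N:7]2C(=O)CC[N:4]2[CH2:6][CH2:2]1`. In the left-hand molecule N7 carries a formal negative charge and is bonded to a carbonyl carbon. Its ring neighbour N4 carries the formal positive charge and holds C6, a methylene end, by a double bond. That molecule is a five-membered ring with one carbonyl group. In the right-hand molecule C1 bears the methylcarbamoyl group, and C2 is a bare methylene end. The step drawn here, read from left to right, is a 1,3-dipolar cycloaddition of an azomethine imine to an alkene. Partner A is `[CH2:6]=[N+:4]1CCC(=O)[N-:7]1`, which bears N4, C6 and N7, and partner B is `[CH2:2]=[CH:1]C(=O)NC`, which bears C1 and C2. Two bonds form, C6-C2 and N7-C1. C6-N4 drops to a single bond, and C2-C1 drops to a single bond as well.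

What should we look for at the transition state? The forecaster mistook C6 for the nucleophilic end of partner A, which in an azomethine imine is the terminal nitrogen, here N7, and expected C2 to be the electrophilic carbon of partner B. The forecaster reasoned that C6-C2 should therefore be further along than N7-C1 at the transition state. The forecaster thought that C1 should be the less electrophilic carbon, and that N7-C1 should form more reluctantly. The forecaster guessed a length for each of the two forming bonds. The forecaster reasoned that partner A should be stabilised yet still reactive, and that the barrier should reflect this.

We now turn to the optimised structure, which has C6-C2 at 2.13 Å and N7-C1 at 2.33 Å at the transition state. For scale, the product has C6-C2 measuring 1.54 Å at the product end of the path and N7-C1 measuring 1.45 Å. The blind forecast of 2.15 Å for C6-C2 at the transition state came out 0.02 Å too long, which counts as a hit. The forecast of 2.45 Å for N7-C1 came out 0.12 Å too long, which counts as a hit.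

Bond orders are Wiberg bond orders in the IAO basis and charges are IAO charges, at B3LYP-D3(BJ)/def2-SVP. With that on the board, how far has each bond come? Up go C6-C2 with a bond order of 0.41 at the transition state and N7-C1 with a bond order of 0.23. The other two bonds on our list show C6-N4 with a bond order of 1.36 and C2-C1 with a bond order of 1.53. C6-C2 has made 41% of its change in bond order, and N7-C1 has made 24% of its change in bond order. The blind forecast that C6-C2 would be further along than N7-C1 at the transition state has the numbers leaning in its favour: they put C6-C2 ahead, though not by enough on every measure for a firm call. The two forming bonds have made 33% of their change in bond order on average at the transition state, and the transition state is early. The path has a single stage.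

How do electrons divide between the two partners? At the saddle point we find a net charge of 0.02 e on partner A at the transition state and a net charge of -0.02 e on partner B at the transition state.

Next come the energies. Unless something else is named, an energy here is an electronic energy at ωB97X-D/def2-TZVP on geometries from B3LYP-D3(BJ)/def2-SVP in the gas phase and a barrier is counted from the separated molecules. For the frontier orbitals, the gap from the HOMO of partner A to the LUMO of partner B at B3LYP-D3(BJ)/def2-SVP, 5.2 eV, and the gap from the HOMO of partner B to the LUMO of partner A at B3LYP-D3(BJ)/def2-SVP, 5.2 eV, are about the same. What does it cost to bend each partner into shape? The electronic distortion energy of partner A at B3LYP-D3(BJ)/def2-SVP in the gas phase, 13.9 kcal/mol, is larger than that of partner B, 7.2 kcal/mol. Bent like this, the two partners meet with an electronic interaction energy of -25.7 kcal/mol between the two distorted partners at the transition state at B3LYP-D3(BJ)/def2-SVP in the gas phase.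

How high is the pass, then? The calculation arrives at a 3.0 kcal/mol barrier at ωB97X-D/def2-TZVP//B3LYP-D3(BJ)/def2-SVP in the gas phase, in electronic energy, above the separated molecules. The blind forecast of 8.0 kcal/mol for the barrier in electronic energy above the separated molecules at ωB97X-D/def2-TZVP//B3LYP-D3(BJ)/def2-SVP in the gas phase came out 5.0 kcal/mol too high. And where does the step end? The path closes with a reaction energy of -47.8 kcal/mol at ωB97X-D/def2-TZVP//B3LYP-D3(BJ)/def2-SVP in the gas phase, in electronic energy, between the separate, relaxed molecules of the two sides.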